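`[CH:3]#[N+:5][NH-:1].CC(=O)N[C:6](C)=[CH2:7]>>CC(=O)N[C@:6]1(C)[CH:3]=[N:5][NH:1][CH2:7]1`

`[CH:3]#[N+:5][NH-:1].CC[C:6](C)=[CH2:7]>>CC[C@:6]1(C)[CH:3]=[N:5][NH:1][CH2:7]1`

Each of the two reactions drawn here, read from left to right, is a 1,3-dipolar cycloaddition of a nitrile imine to an alkene.

In the acetamido member and the ethyl member alike, the nitrile imine is the same small molecule: C3 bears one hydrogen and is triple-bonded to N5, which carries the positive formal charge, and N1, bonded to N5, bears one hydrogen and the negative formal charge. The alkene keeps one frame in both: C7 is a methylene end, double-bonded to C6, and C6 carries a methyl group. Two bonds form in each reaction: C3-C6 joins the carbon of the nitrile imine to the substituted alkene carbon, and N1-C7 joins the terminal nitrogen to the methylene end. No bond breaks entirely. C6-C7 drops to a single bond, and C3-N5 drops to a double bond. One group differs. The acetamido member has an acetamido group on C6, attached through its nitrogen; the ethyl member has an ethyl group there. That group stands directly on C6, an atom that gains a bond. Each product is a ring of five atoms, in the order C3, N5, N1, C7, C6, with N1 still bearing its hydrogen.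

The two barriers have the same kind of zero: the separated molecules; the numbers compared are electronic energies in the gas phase; each structure is the one optimised at B3LYP-D3(BJ)/def2-SVP, whatever the level of its energy; at 1.0 kcal/mol or less a gap counts as too close to call.

At M06-2X/def2-TZVP the barrier is 11.5 kcal/mol for the acetamido member and 13.1 kcal/mol for the ethyl member: the acetamido member has the lower barrier, by 1.6 kcal/mol.

The barriers at ωB97M-V/def2-TZVP are 10.2 kcal/mol for the acetamido member and 11.6 kcal/mol for the ethyl member; between the two lies a gap of 1.4 kcal/mol, the acetamido member being the lower.

From M06-2X/def2-TZVP to ωB97M-V/def2-TZVP the acetamido member's barrier moves by -1.3 kcal/mol and the ethyl member's by -1.5 kcal/mol; the gap, the ethyl member's barrier less the acetamido member's, goes from +1.6 kcal/mol to +1.4 kcal/mol: a move of 0.2 kcal/mol.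

Among 115 counted pairs that 134 reactions of the class form, the same change of level moves a barrier by 1.4 kcal/mol in the median and a pair's gap by 0.2 kcal/mol, sizes without sign; eight of ten gaps move by 0.4 kcal/mol or less; where the gap is called at M06-2X/def2-TZVP, in 83 pairs, the order holds at ωB97M-V/def2-TZVP in 81, turns in none and is too close to call in 2; the count takes in this pair too.

With a further pair of the class in view, take the gap at M06-2X/def2-TZVP as the estimate of the gap at ωB97M-V/def2-TZVP, usually to within 0.4 kcal/mol; a barrier by itself moves by 1.4 kcal/mol in the median, at least twice as far as a gap (0.2 kcal/mol); these numbers are on the change of level alone, not on how true either level is.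

The gap of this pair moves by 0.2 kcal/mol, which lies within the 0.4 kcal/mol that covers eight cases of ten; the pair's order holds: the acetamido member has the lower barrier at M06-2X/def2-TZVP and at ωB97M-V/def2-TZVP.

How often such an estimate holds was counted on some computed cases of the class; for further cases it may hold less often.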